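Exam task: follow this step along its path, from the two reacting molecules to the ring, and state where its transition state lies and how high its barrier is.

At the reactant end of the path stand two molecules, `[CH:8]#[N+:5][S-:9]` and `C[C:6](C)=[CH:4]CC#N`. In the first, a chain of three atoms runs from C8, which carries one hydrogen, through N5 to S9; C8-N5 is drawn as a triple bond, N5 bears a formal positive charge and S9 a formal negative one. In the second, C6-C4 is the double bond: C6 carries two methyl groups, and C4 carries one hydrogen and a methylene group bearing the cyano group. The product is `C[C:6]1(C)[CH:8]=[N:5][S:9][C@@H:4]1CC#N`. Its ring holds five atoms. Reading the two sides against each other, two bonds form, C8-C6 and S9-C4. C6-C4 drops to a single bond, and C8-N5 is a double bond in the product. C6 keeps its two methyl groups, C4 keeps its side chain, and the cyano group is drawn alike on both sides.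

The step drawn here, read from left to right, is a 1,3-dipolar cycloaddition of a nitrile sulfide to an alkene.

Barriers are counted from the complex of the two partners; unless something else is named they are given in electronic energy, in the gas phase, at B3LYP-D3(BJ)/def2-SVP. In the same way, by bond order is meant the Wiberg bond order in the IAO basis.

The atoms to look at are C8 and C6, then S9 and C4. 4% into the stretch of the path in which the bonds change, the electronic energy at B3LYP-D3(BJ)/def2-SVP in the gas phase stands at 6.7 kcal/mol above the complex of the two partners; C8-C6 is 2.58 Å long (bond order 0.06), S9-C4 is 2.99 Å long (0.07).

Where does the transition state lie? The transition state lies at 27% of the stretch of the path in which the bonds change.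

How far have the two forming bonds come there? The two forming bonds have made 27% of their change in bond order at the transition state, on average: by that measure (under 40% early, over 60% late) it is early; where it lies on the way, in per cent of the stretch, is another measure.

How high is the barrier? The climb comes out as a barrier of 10.9 kcal/mol in electronic energy above the complex of the two partners at B3LYP-D3(BJ)/def2-SVP in the gas phase. Beside it stands a barrier of 14.6 kcal/mol in electronic energy above the complex of the two partners at ωB97M-V/def2-TZVP//B3LYP-D3(BJ)/def2-SVP in the gas phase.

The path has a single stage.

Past the barrier, C8-C6 and S9-C4 are again the bonds to read. 97% into the stretch of the path in which the bonds change, the electronic energy at B3LYP-D3(BJ)/def2-SVP in the gas phase stands at 26.6 kcal/mol below the complex of the two partners; C8-C6 is 1.54 Å long (bond order 0.95), S9-C4 is 2.16 Å long (0.86). At 97% of that stretch the path is not yet at its end: the energy there lies 12.8 kcal/mol above the minimum at the product end of the path. The calculation gives a reaction energy in electronic energy between the minima at the two ends of the path at B3LYP-D3(BJ)/def2-SVP in the gas phase that comes to -39.4 kcal/mol. With the geometries unchanged, a better level, ωB97M-V/def2-TZVP, gives this step a reaction energy of -48.1 kcal/mol.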